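Look at the ring of four reacting atoms at the saddle point of this reaction, `C[C:3](=O)[CH:4](C)[C:5](=O)[C:2](N)=O>>C[CH:4]=[C:5]=O.C[C:3](=O)[C:2](N)=O`: C2, C3, C4 and C5. What can you read off the drawing? In the reactant the chain runs from C3 through C4 and C5 to C2. C3 carries a methyl group and a carbonyl oxygen, C4 a methyl group and a hydrogen, C5 a carbonyl oxygen, and C2 a carbonyl oxygen and an amino group. Which bonds change? C2-C3 forms. C4-C3 breaks and C5-C2 breaks. C4-C5 rises to a double bond. One molecule gives two: C4 and C5 leave as one fragment, `CC=C=O`, and C3 and C2 end up bonded in the other, `CC(=O)C(N)=O`.

The saddle point and the minima on both sides were optimised at B3LYP-D3(BJ)/def2-SVP in gas phase, and every other level you meet here is a single point on those geometries. Three questions are open. How high is the barrier for this step? How large is the reaction energy? And how far do those two numbers differ from level to level?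

The level is B3LYP-D3(BJ)/def2-SVP in the gas phase and the energies are given in electronic energy, unless something else is named; a barrier is counted from the minimum at the reactant end of the path. Start where the structures came from: the calculation gives a barrier in electronic energy above the minimum at the reactant end of the path at B3LYP-D3(BJ)/def2-SVP in the gas phase that comes to 74.9 kcal/mol. Beside that barrier stands a reaction energy in electronic energy between the minima at the two ends of the path at B3LYP-D3(BJ)/def2-SVP in the gas phase that comes to 24.0 kcal/mol.

Now keep the structures and change the level. Which comes next? The basis set stays the same. On the same geometries you get a barrier in electronic energy above the minimum at the reactant end of the path at B3LYP/def2-SVP//B3LYP-D3(BJ)/def2-SVP in the gas phase that comes to 76.0 kcal/mol. The step then carries a reaction energy in electronic energy between the minima at the two ends of the path at B3LYP/def2-SVP//B3LYP-D3(BJ)/def2-SVP in the gas phase that comes to 20.9 kcal/mol. Going from B3LYP-D3(BJ)/def2-SVP to B3LYP/def2-SVP//B3LYP-D3(BJ)/def2-SVP, in electronic energy in the gas phase, raises the barrier, counted from the minimum at the reactant end of the path, by 1.1 kcal/mol.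

Last we change both the functional and the basis set on those same geometries. What do you read there? You find a barrier in electronic energy above the minimum at the reactant end of the path at M06-2X/def2-TZVP//B3LYP-D3(BJ)/def2-SVP in the gas phase that comes to 74.2 kcal/mol. Alongside it the step carries a reaction energy in electronic energy between the minima at the two ends of the path at M06-2X/def2-TZVP//B3LYP-D3(BJ)/def2-SVP in the gas phase that comes to 24.1 kcal/mol. Going from B3LYP-D3(BJ)/def2-SVP to M06-2X/def2-TZVP//B3LYP-D3(BJ)/def2-SVP, in electronic energy in the gas phase, moves the barrier, counted from the minimum at the reactant end of the path, by 0.7 kcal/mol, which counts as about the same.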